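In `C[C:9]1=[CH:7][CH:5]=[CH:4]C1.N#C[C:2]#[CH:3]>>C[C@:9]12C[C@H:4]([CH:5]=[CH:7]1)[C:2](C#N)=[CH:3]2`, C9-C3 and C4-C2 are the new bonds to be made, and no pair of atoms comes apart: C9-C7 and C5-C4 each drop to a single bond, C3-C2 drops to a double bond, and C7-C5 rises to a double bond. The step drawn here, read from left to right, is a Diels-Alder reaction with an alkyne as the dienophile. One partner, `C[C:9]1=[CH:7][CH:5]=[CH:4]C1`, is a methylcyclopentadiene, a five-membered carbon ring in which a methylene carbon links C4 to C9. C9 carries the methyl group, and C4 carries one hydrogen beside its ring bonds. The other partner, `[CH:3]#[C:2]C#N`, is cyanoacetylene, with the cyano group on C2 and a hydrogen on C3. On the product side stands one molecule, `C[C@@:9]12[CH:7]=[CH:5][C@@H:4](C1)[C:2](C#N)=[CH:3]2`, a norbornadiene. Its six-membered ring runs through C9, C7, C5, C4, C2 and C3, and the methylene carbon bridges C9 and C4. In this bicyclic product, C9 is bonded to four carbons, and C4 to three carbons and a hydrogen. The cyano group on C2 now stands on a ring double bond. Both levels are run on one set of geometries, from B3LYP-D3(BJ)/def2-SVP; reaction energies are differences between the separate, relaxed molecules of the two sides; electronic energies in the gas phase are used throughout. From B3LYP/def2-SVP to B3LYP-D3(BJ)/def2-SVP this step's reaction energy goes from -30.1 kcal/mol to -37.5 kcal/mol; that is a shift of -7.4 kcal/mol. Among the 121 steps counted for this class, the same change of level shifts the reaction energy by -8.6 kcal/mol in the median, by -10.8 kcal/mol to -6.9 kcal/mol in eight of ten; this step is among those counted and lies inside that span. For a further step of this class, the estimate of the reaction energy at B3LYP-D3(BJ)/def2-SVP is the value at B3LYP/def2-SVP less 8.6 kcal/mol, usually to within 2.2 kcal/mol, that span's farthest reach from its median; it is the shift's spread that the margin measures: how near either level comes to the true value is another matter. On this step: -30.1 kcal/mol less 8.6 kcal/mol gives -38.7 kcal/mol, where B3LYP-D3(BJ)/def2-SVP gives -37.5 kcal/mol; the two values lie 1.2 kcal/mol apart, inside the margin.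

How often such an estimate holds was counted on some computed cases of the class; for further cases it may hold less often.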